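Let us put the step on the board: `[CH2:9]=[CH:5][CH:2]=[CH2:3].CC(C)C(=O)[CH:8]=[CH2:6]>>CC(C)C(=O)[C@@H:8]1[CH2:3][CH:2]=[CH:5][CH2:9][CH2:6]1`. Two bonds have to be made, C9-C6 and C3-C8. Nothing is broken outright as drawn, yet three bonds fall in bond order: C9-C5 drops to a single bond, C2-C3 drops to a single bond, and C6-C8 drops to a single bond. Meanwhile C5-C2 rises to a double bond. As drawn, from left to right, this step is a Diels-Alder reaction.

In the product, a ring of six carbons closes through C8, C3, C2, C5, C9 and C6, and C8 keeps its ketone side chain. At the saddle point the reacting atoms form a ring of six atoms, and the shape there is endo, with the ketone carbonyl group s-cis to the reacting C6-C8 double bond. We have that saddle point and the minima on both sides as optimised at B3LYP-D3(BJ)/def2-SVP; every other level on our board is a single point on those geometries.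

So we have two questions to put. How high is the barrier at the geometry's own level? And what does each other level give for the barrier and the reaction energy on these same geometries?

The setting, unless another is named: electronic energy, B3LYP-D3(BJ)/def2-SVP, the gas phase, with a barrier measured from the separated molecules. The calculation gives a barrier of 8.4 kcal/mol in electronic energy above the separated molecules at B3LYP-D3(BJ)/def2-SVP in the gas phase. For the step as a whole we write down a -45.7 kcal/mol reaction energy in electronic energy between the separate, relaxed molecules of the two sides at B3LYP-D3(BJ)/def2-SVP in the gas phase.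

Now we keep the geometries and the basis set and turn to PBE0-D3(BJ)/def2-SVP. Here we find a barrier of 6.6 kcal/mol in electronic energy above the separated molecules at PBE0-D3(BJ)/def2-SVP//B3LYP-D3(BJ)/def2-SVP in the gas phase. In electronic energy in the gas phase, the change from B3LYP-D3(BJ)/def2-SVP to PBE0-D3(BJ)/def2-SVP//B3LYP-D3(BJ)/def2-SVP lowers the barrier, counted from the separated molecules, by 1.8 kcal/mol. Beside it goes a -56.2 kcal/mol reaction energy in electronic energy between the separate, relaxed molecules of the two sides at PBE0-D3(BJ)/def2-SVP//B3LYP-D3(BJ)/def2-SVP in the gas phase.

Next we take up M06-2X/6-31G(d). Its entry on the board is a barrier of 10.8 kcal/mol in electronic energy above the separated molecules at M06-2X/6-31G(d)//B3LYP-D3(BJ)/def2-SVP in the gas phase. In electronic energy in the gas phase, the change from B3LYP-D3(BJ)/def2-SVP to M06-2X/6-31G(d)//B3LYP-D3(BJ)/def2-SVP raises the barrier, counted from the separated molecules, by 2.4 kcal/mol. The step as a whole comes to a -51.2 kcal/mol reaction energy in electronic energy between the separate, relaxed molecules of the two sides at M06-2X/6-31G(d)//B3LYP-D3(BJ)/def2-SVP in the gas phase.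

Then we stay with that name and change the basis set, to M06-2X/6-311+G(d,p). We write a barrier of 12.6 kcal/mol in electronic energy above the separated molecules at M06-2X/6-311+G(d,p)//B3LYP-D3(BJ)/def2-SVP in the gas phase. In electronic energy in the gas phase, the change from B3LYP-D3(BJ)/def2-SVP to M06-2X/6-311+G(d,p)//B3LYP-D3(BJ)/def2-SVP raises the barrier, counted from the separated molecules, by 4.2 kcal/mol. Under it stands a -46.6 kcal/mol reaction energy in electronic energy between the separate, relaxed molecules of the two sides at M06-2X/6-311+G(d,p)//B3LYP-D3(BJ)/def2-SVP in the gas phase.

We keep that basis set for the remaining name, ωB97X-D/6-311+G(d,p). The calculation arrives at a barrier of 14.4 kcal/mol in electronic energy above the separated molecules at ωB97X-D/6-311+G(d,p)//B3LYP-D3(BJ)/def2-SVP in the gas phase. In electronic energy in the gas phase, the change from B3LYP-D3(BJ)/def2-SVP to ωB97X-D/6-311+G(d,p)//B3LYP-D3(BJ)/def2-SVP raises the barrier, counted from the separated molecules, by 6.0 kcal/mol. The board closes with a -48.2 kcal/mol reaction energy in electronic energy between the separate, relaxed molecules of the two sides at ωB97X-D/6-311+G(d,p)//B3LYP-D3(BJ)/def2-SVP in the gas phase.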